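`O=[C:5]=[CH:3]Cl.COC(=O)[CH:9]=[O:6]>>COC(=O)[C@@H:9]1[C@@H:3](Cl)[C:5](=O)[O:6]1`

`O=[C:5]=[CH:3]Cl.CC(C)[CH:9]=[O:6]>>CC(C)[C@@H:9]1[C@@H:3](Cl)[C:5](=O)[O:6]1`

Taken from left to right as drawn, the one reaction is a [2+2] cycloaddition of a ketene with a carbonyl compound to a beta-lactone and so is the other.

The single change between the two structures is the group on C9: the methoxycarbonyl member carries a methoxycarbonyl group there, the isopropyl member an isopropyl group. On the left-hand side of each reaction stand two separate molecules. One is the ketene, in which C3 bears chlorine and one hydrogen and is joined by a double bond to C5. The other is the carbonyl compound, in which C9 bears the varied group and one hydrogen and is joined by a double bond to O6. The right-hand side of each reaction is one molecule, a beta-lactone built on a four-membered ring. Two bonds stand on the right-hand side that the left-hand side lacks: C3-C9 joins the two carbons, and C5-O6 joins the ketene carbon to the carbonyl oxygen. C3-C5 drops to a single bond, and C9-O6 drops to a single bond; no pair of atoms bonded on the left is parted on the right. The varied group stands directly on C9, an atom whose bonds change: on the left-hand side on the carbonyl carbon, on the right-hand side on the ring carbon bonded to C3 and O6.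

For both members the reaction energy is taken between the separate, relaxed molecules of the two sides, right-hand side less left-hand side; reaction energies are ranked with their signs, the more negative being the lower, and not ranked at 1.0 kcal/mol or less apart; only the kind of energy changes; level and medium stay B3LYP-D3(BJ)/def2-SVP and the gas phase; the same structures, optimised at B3LYP-D3(BJ)/def2-SVP, are used for both kinds of energy, and the harmonic frequencies come from that level; in the free energies the temperature is 298.15 K and each molecule is an ideal gas at 1 atm; two molecules end as one in both reactions: translation and rotation are given up for vibration, a loss of entropy that the free energy counts and the electronic energy does not. In electronic energy the methoxycarbonyl member shows a reaction energy of -39.8 kcal/mol, the isopropyl member one of -38.1 kcal/mol; the methoxycarbonyl member's reaction energy is the lower of the two, by 1.7 kcal/mol. For the reaction energy in free energy the calculation returns -22.6 kcal/mol for the methoxycarbonyl member and -20.0 kcal/mol for the isopropyl member, so that the methoxycarbonyl member lies 2.6 kcal/mol lower. The isopropyl member's reaction energy less the methoxycarbonyl member's equals the energy of an exchange on paper, in which the isopropyl member's reaction runs forwards and the methoxycarbonyl member's backwards. Between electronic energy and free energy the shifts in reaction energy are +17.2 kcal/mol for the methoxycarbonyl member, +18.1 kcal/mol for the isopropyl member; that takes the difference from +1.7 kcal/mol to +2.6 kcal/mol: a change of 0.9 kcal/mol. From 357 reactions of this class 461 pairs were formed and counted: the median sizes are 18.1 kcal/mol for the shift of a reaction energy and 0.3 kcal/mol for the change of a difference; in eight pairs out of ten the change stays at 0.7 kcal/mol or less; ranking is possible in electronic energy for 393 pairs: in free energy the ranking comes out the same in 378, opposite in none, too close to call in 15; that count includes this pair. In the case of one more pair from this class, take the difference as it stands in electronic energy and use that value in free energy: eight pairs out of ten stay within 0.7 kcal/mol; in 378 of the 393 ranked pairs the lower member stays the same; one reaction energy alone shifts by 18.1 kcal/mol in the median, at least double the 0.3 kcal/mol of a difference; whether the harmonic treatment is right in itself, these counts do not say. In this pair the difference changes by 0.9 kcal/mol, outside the rule's 0.7 kcal/mol; the methoxycarbonyl member stays the lower member, in electronic energy and in free energy.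

How often such an estimate holds was counted on some computed cases of the class; for further cases it may hold less often.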